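`COC(=O)Oc1c[c:5]2c(cc1F)[c:6]([C:3](=[O:10])[O-:8])[n:4][o:7]2`

We write the step on the board and look at two bonds, C3-C6 and N4-O7: `COC(=O)Oc1c[c:5]2c(cc1F)[c:6]([C:3](=[O:10])[O-:8])[n:4][o:7]2>>COC(=O)Oc1c[c:5]([O-:7])c([C:6]#[N:4])cc1F.[C:3](=[O:10])=[O:8]`. Both of these break, and the drawing joins no pair of atoms that stood apart. Let us read the left side slowly. A five-membered ring is fused to a benzene ring, and it holds one nitrogen and one oxygen next to each other. C3 is the carboxylate carbon on C6, with the formal negative charge on O8. Now the right side. O7 stands on C5 and carries the negative charge, C6 and N4 belong to a cyano group, and C3 has left with O8 and O10 as carbon dioxide. The methyl carbonate group and the fluorine are drawn alike on both sides.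

The step drawn here, read from left to right, is a Kemp decarboxylation, in which a 1,2-benzisoxazole-3-carboxylate loses carbon dioxide as the N-O bond breaks, drawn as one step.

So what do we mean when we ask for the barrier of this step? One saddle point can be quoted as several numbers. Which kind of energy are we quoting, and from where do we count? We need a convention on the board: energies are given in electronic energy at ωB97M-V/def2-TZVP//B3LYP-D3(BJ)/ma-def2-SVP (with p functions on hydrogen) in a conductor-like polarizable continuum model of acetonitrile and a barrier is counted from the reactant at its lowest located minimum, unless something else is named; the geometries were optimised in that medium too.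

On that footing, the step has a barrier of 28.1 kcal/mol above the reactant at its lowest located minimum, in electronic energy at ωB97M-V/def2-TZVP//B3LYP-D3(BJ)/ma-def2-SVP (with p functions on hydrogen) in a conductor-like polarizable continuum model of acetonitrile. Let us walk along the kinds of energy, one at a time. With the zero-point energy in place, we write a barrier of 25.3 kcal/mol above the reactant at its lowest located minimum, in electronic energy with zero-point energy at ωB97M-V/def2-TZVP//B3LYP-D3(BJ)/ma-def2-SVP (with p functions on hydrogen) in a conductor-like polarizable continuum model of acetonitrile. Next on the board comes a barrier of 25.8 kcal/mol above the reactant at its lowest located minimum, in enthalpy at ωB97M-V/def2-TZVP//B3LYP-D3(BJ)/ma-def2-SVP (with p functions on hydrogen) in a conductor-like polarizable continuum model of acetonitrile.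

The free energy of activation is the difference in Gibbs free energy between the saddle point and the starting minimum, at a chosen temperature and standard state. For this step we note a barrier of 24.6 kcal/mol above the reactant at its lowest located minimum, in free energy (harmonic, 1 atm) at ωB97M-V/def2-TZVP//B3LYP-D3(BJ)/ma-def2-SVP (with p functions on hydrogen) in a conductor-like polarizable continuum model of acetonitrile. Treating the low modes differently, we have a barrier of 24.8 kcal/mol above the reactant at its lowest located minimum, in free energy (low modes after Grimme, 1 atm) at ωB97M-V/def2-TZVP//B3LYP-D3(BJ)/ma-def2-SVP (with p functions on hydrogen) in a conductor-like polarizable continuum model of acetonitrile. What happens when we change the standard state? With those low modes, the calculation gives a barrier of 24.8 kcal/mol above the reactant at its lowest located minimum, in free energy (low modes after Grimme, 1 M) at ωB97M-V/def2-TZVP//B3LYP-D3(BJ)/ma-def2-SVP (with p functions on hydrogen) in a conductor-like polarizable continuum model of acetonitrile. With the harmonic treatment, we write a barrier of 24.6 kcal/mol above the reactant at its lowest located minimum, in free energy (harmonic, 1 M) at ωB97M-V/def2-TZVP//B3LYP-D3(BJ)/ma-def2-SVP (with p functions on hydrogen) in a conductor-like polarizable continuum model of acetonitrile.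

And the starting point of the count? The minimum at the reactant end of the path is a zero of its own, and from it we write a barrier of 28.1 kcal/mol above the minimum at the reactant end of the path, in electronic energy at ωB97M-V/def2-TZVP//B3LYP-D3(BJ)/ma-def2-SVP (with p functions on hydrogen) in a conductor-like polarizable continuum model of acetonitrile.

Where does the step lead? The step has a -25.4 kcal/mol reaction energy between the minima at the two ends of the path, in electronic energy at ωB97M-V/def2-TZVP//B3LYP-D3(BJ)/ma-def2-SVP (with p functions on hydrogen) in a conductor-like polarizable continuum model of acetonitrile. The path shows a -24.5 kcal/mol reaction energy between the minima at the two ends of the path, in electronic energy at B3LYP-D3(BJ)/ma-def2-SVP (with p functions on hydrogen) in a conductor-like polarizable continuum model of acetonitrile.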